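A: For `C[C@@H:3]1[O:9][CH:1]=[C:5]1c1ccc([N+](=O)[O-])cc1>>C/[CH:3]=[C:5](\c1ccc([N+](=O)[O-])cc1)[CH:1]=[O:9]`, which bonds have to change, and how high is the barrier for that change?

B: Start with O9-C3, the one bond that breaks. Nothing has to be made between atoms that were apart: O9-C1, C5-C3 and C1-C5 are all present in the reactant, and what changes there is their order. O9-C1 rises to a double bond, C5-C3 rises to a double bond, and C1-C5 drops to a single bond.

Let us read the reactant atom by atom. C3, C5, C1 and O9 make up a four-membered ring. C3 carries a methyl group and one hydrogen, and it is the drawn stereocentre. C5 carries the nitrophenyl ring, with the nitro group para to that attachment. C1 carries one hydrogen, and the ring double bond joins C1 to C5. O9 bridges C1 and C3 through two single bonds.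

Now the product. The four-membered ring has opened, so the benzene ring is the only ring left. Read along the chain: methyl group, C3, C5, C1, O9. The stereocentre at C3 is gone. In its place the drawing fixes the geometry of the double bond between C3 and C5, with the methyl group on the same side as the nitrophenyl ring and across from C1. C1 keeps its hydrogen and, with O9, forms an aldehyde group.

Two curly arrows draw the change: one carries the pair of O9-C3 into the space between C3 and C5, and the other carries the double-bond pair of C1-C5 into the space between C1 and O9. Every atom keeps its valence, and no atom enters or leaves, so reactant and product are isomers. The nitro group, with its plus charge on nitrogen and its minus charge on one oxygen, keeps all its bonds as drawn.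

Energies are electronic, at B3LYP-D3(BJ)/def2-SVP; the barrier is counted from the minimum at the reactant end of the path; each number in a solvent rests on single points at the gas-phase geometries and is set against the gas phase; 0.5 kcal/mol or less counts as about the same. The calculation finds a barrier of 23.0 kcal/mol in the gas phase. The conductor-like model lowers the barrier by 1.8 kcal/mol in acetonitrile and lowers it by 1.0 kcal/mol in toluene. SMD lowers the barrier by 1.7 kcal/mol in acetonitrile and lowers it by 0.9 kcal/mol in toluene. The conductor-like model and SMD lie within 0.5 kcal/mol of each other in the barrier, for each solvent. By charge is meant the IAO charge. The labelled atoms are C1, C3, C5 and O9, the ring atoms of the reactant as drawn, and at them O9-C3 breaks, O9-C1 and C5-C3 rise to double bonds, and C1-C5 drops to a single bond. At the transition state the labelled atoms bear 0.16 e more charge, signs aside, than at the reactant end of the path. Take the 2,962 steps computed alike whose labelled atoms bear over 0.10 e more charge, signs aside, at the transition state: in every 100 of them acetonitrile in the conductor-like model lowers the barrier in 71, leaves it about the same in 20 and raises it in 9; this step is among the 71 with the lower barrier; in SMD acetonitrile lowers this step's barrier.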